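The bonds to be made in `O=[C:7]=[CH2:9].COC=[C:6]=[O:4]>>CO/C=[C:6]1\[CH2:9][C:7](=O)[O:4]1` are C9-C6 and C7-O4, while C9-C7 and C6-O4 each drop to a single bond. As drawn, from left to right, this step is a [2+2] cycloaddition of two ketenes to a 4-alkylidene beta-lactone (the diketene type).

One partner, `[CH2:9]=[C:7]=O`, is ketene itself, with no substituent: the methylene end C9 is double-bonded to the central carbon C7, and C7 carries a double bond to an oxygen on its other side. The other partner, `COC=[C:6]=[O:4]`, is methoxyketene. Its central carbon is C6, and its oxygen is O4, joined to C6 by a double bond. On the other side of C6 stands an unlabelled carbon that bears one hydrogen and the methoxy group, and the double bond from that carbon to C6 is drawn in the reactant and again in the product.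

Each ketene brings a different pair of atoms to the reaction. Ketene offers C9 and C7, its carbon-carbon double bond, and its carbonyl group stays whole. Methoxyketene offers C6 and O4, its carbon-oxygen double bond, and its carbon-carbon double bond stays whole. The methylene end C9 bonds to C6, the central carbon of the partner, and the central carbon C7 bonds to O4.

The product holds a new ring of four atoms, C6, C9, C7 and O4. In it C6 bears the double bond to the methoxy-bearing carbon outside the ring, C9 is a ring methylene with its two hydrogens, C7 bears the carbonyl oxygen, and O4 is the ring oxygen, bonded to both C6 and C7.

Gas phase, electronic energies, barriers from the separated molecules; the geometries come from B3LYP-D3(BJ)/def2-SVP. At B3LYP-D3(BJ)/def2-SVP this step's barrier is 11.5 kcal/mol, at B3LYP-D3(BJ)/def2-TZVP 13.9 kcal/mol: a move by +2.4 kcal/mol. For that change the class's median is +2.5 kcal/mol over 266 steps computed alike; eight of ten lie between +1.2 kcal/mol and +3.4 kcal/mol; this step lies inside that span. In eight of ten or more of these steps the class's median, added to the barrier at B3LYP-D3(BJ)/def2-SVP, gave the barrier at B3LYP-D3(BJ)/def2-TZVP to within 1.3 kcal/mol: on a next step of the class computed alike allow for that much. For this step too the sum came within the allowance: 14.0 kcal/mol, 0.1 kcal/mol from its barrier at B3LYP-D3(BJ)/def2-TZVP.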